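`Cl[C:2]1=[CH:7][CH:4]=[CH:3]C1.O=C[C:8](Br)=[CH2:5]`

The bonds that change lie in a ring of six reacting atoms at the transition state: C2, C7, C4 and C3 of the diene `ClC1=CC=CC1`, and C5 and C8 of its partner `C=C(Br)C=O`. With labels the step reads `Cl[C:2]1=[CH:7][CH:4]=[CH:3]C1.O=C[C:8](Br)=[CH2:5]>>O=C[C@:8]1(Br)[C@@:2]2(Cl)C[C@H:3]([CH:4]=[CH:7]2)[CH2:5]1`. C2 carries the chlorine; C8 carries both the bromine and the aldehyde group, while C5 is a methylene end. Two bonds form, C2-C8 and C3-C5. Within the diene, C2-C7 drops to a single bond, C4-C3 drops to a single bond, and C7-C4 rises to a double bond. In the other partner, C8-C5 drops to a single bond. The product `O=C[C@@]1(Br)C[C@H]2C=C[C@]1(Cl)C2` is bicyclic, with chlorine at a bridgehead next to the carbon that holds bromine. The saddle point located for this step is the endo one, with the enal s-cis.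

What the structures leave open is the height of the barrier, and this question has several parts. From which starting point is the height counted? How far does the number depend on the level at which the fixed geometries are evaluated? What does a continuum solvent do to it?

A convention is needed before any value is quoted: the level is ωB97M-V/def2-TZVP//B3LYP-D3(BJ)/def2-SVP in the gas phase and the energies are given in electronic energy, unless something else is named; a barrier is counted from the separated molecules. Under it the calculation gives a 10.7 kcal/mol barrier in electronic energy above the separated molecules at ωB97M-V/def2-TZVP//B3LYP-D3(BJ)/def2-SVP in the gas phase.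

The two molecules also form a complex ahead of the saddle point, and that complex is a second legitimate zero. Counted from there, the same saddle point shows a 15.9 kcal/mol barrier in electronic energy above the complex of the two partners at ωB97M-V/def2-TZVP//B3LYP-D3(BJ)/def2-SVP in the gas phase. The distance between the two zeros is also available at the level of the geometry optimisation, where counted from the complex of the two partners the barrier in electronic energy at B3LYP-D3(BJ)/def2-SVP in the gas phase is 8.2 kcal/mol higher than counted from the separated molecules. One caution: in a basis of this size each partner borrows the other's basis functions once the two are close, which lowers the complex and the transition state by a few kcal/mol against the separated molecules (basis-set superposition).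

Next comes the level of theory, with all geometries held fixed. Side by side, the barrier in electronic energy above the separated molecules in the gas phase, always with the saddle point and the minima on both sides as optimised at B3LYP-D3(BJ)/def2-SVP, comes to 2.8 kcal/mol at B3LYP-D3(BJ)/def2-SVP, 7.3 kcal/mol at B3LYP-D3(BJ)/def2-TZVP, 1.0 kcal/mol at PBE0-D3(BJ)/def2-SVP, 4.7 kcal/mol at PBE0-D3(BJ)/def2-TZVP and 10.7 kcal/mol at ωB97M-V/def2-TZVP. Expressed as shifts against the geometry's own level, going from B3LYP-D3(BJ)/def2-SVP to B3LYP-D3(BJ)/def2-TZVP//B3LYP-D3(BJ)/def2-SVP, in electronic energy in the gas phase, raises the barrier, counted from the separated molecules, by 4.5 kcal/mol. With the other functional, going from B3LYP-D3(BJ)/def2-SVP to PBE0-D3(BJ)/def2-SVP//B3LYP-D3(BJ)/def2-SVP, in electronic energy in the gas phase, lowers the barrier, counted from the separated molecules, by 1.8 kcal/mol, whereas going from B3LYP-D3(BJ)/def2-SVP to PBE0-D3(BJ)/def2-TZVP//B3LYP-D3(BJ)/def2-SVP, in electronic energy in the gas phase, raises the barrier, counted from the separated molecules, by 1.9 kcal/mol. These values are set down as computed, and the present data offer no ground for ranking them.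

The medium comes last, treated by continuum models on the gas-phase geometries. For toluene, going from the gas phase to a conductor-like polarizable continuum model of toluene at B3LYP-D3(BJ)/def2-SVP, in electronic energy, moves the barrier, counted from the separated molecules, by 0.6 kcal/mol, which counts as about the same, and going from the gas phase to the SMD (solvation model based on density) continuum model of toluene at B3LYP-D3(BJ)/def2-SVP, in electronic energy, raises the barrier, counted from the separated molecules, by 1.4 kcal/mol. For acetonitrile, going from the gas phase to a conductor-like polarizable continuum model of acetonitrile at B3LYP-D3(BJ)/def2-SVP, in electronic energy, raises the barrier, counted from the separated molecules, by 1.2 kcal/mol, and going from the gas phase to the SMD (solvation model based on density) continuum model of acetonitrile at B3LYP-D3(BJ)/def2-SVP, in electronic energy, raises the barrier, counted from the separated molecules, by 1.8 kcal/mol.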